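Bonds to make and break in `Cc1nc2c(s1)O[C@H](CO)[C@H](O)[C@@H]2[OH:2].CC(C)[C:7](=O)[n+:9]1ccc(N2CCCC2)cc1.CC(C)C(=O)[O-:1]>>Cc1nc2c(s1)O[C@H](CO)[C@H](O)[C@@H]2[O:2][C:7](=O)C(C)C.CC(C)C(=O)[OH:1].c1c[n:9]ccc1N1CCCC1`: O2-C7 and H2-O1 form, C7-N9 and O2-H2 break. The step is an acyl transfer from an acyl pyridinium ion to an alcohol, with a carboxylate taking the proton.

Reading the partners. C7 is the carbonyl carbon of the isobutyryl pyrrolidinopyridinium. It carries the carbonyl oxygen and an isopropyl group, and its third neighbour is N9, the ring nitrogen with the formal positive charge. The pyrrolidine nitrogen is attached to the ring carbon opposite N9. O2 is a hydroxyl oxygen of the substrate, on the ring carbon joined directly to the thiazole. The substrate's six-membered ring holds one ring oxygen and is fused to that thiazole. Two further hydroxyl groups are present, one on the neighbouring ring carbon and one in the hydroxymethyl group, and as drawn both come through unchanged. O1 is an oxygen of the isobutyrate, which has the formal negative charge. H2 belongs to O2 on the left of the arrow and to O1 on the right. So at C7 a carbon-nitrogen bond gives way to a carbon-oxygen bond, and H2 changes one oxygen for another.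

For the saddle point I want lengths and bond orders, and GFN2-xTB provided the Wiberg bond orders. Where does H2 stand there, nearer O2 or nearer O1? Is there a real bond between O2 and C7 at that point, and what remains of C7-N9?

Reference values in the reactant: C7-N9 measuring 1.46 Å at the path's reactant end and O2-H2 measuring 1.00 Å in the path's first minimum. The optimised saddle point has 1.89 Å for O2-C7 and 1.25 Å for H2-O1 and 1.54 Å for C7-N9 and 1.16 Å for O2-H2. For the forming bonds the calculation returns a bond order of 0.35 for O2-C7 and a bond order of 0.38 for H2-O1. The breaking bonds show a bond order of 0.81 for C7-N9 and a bond order of 0.44 for O2-H2. In the products the new bonds have an O2-C7 separation of 1.36 Å in the path's last minimum and H2-O1 measuring 0.98 Å at the product end.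

Now the energy: how high is the barrier, and where do the products lie? For the energies, the scale is gas-phase electronic energy, from the starting minimum; in that minimum the molecules form a single complex. OrbMol v2 (a neural network potential) produced the structures and energies. The potential was built to copy ωB97M-V/def2-TZVPD. Every electronic energy holds a correction from a small network taught on related steps at the potential's target DFT level. The step needs a barrier that comes to 11.5 kcal/mol. For the products, the computed figure is a reaction energy that comes to -13.9 kcal/mol from the first minimum to the last, the products staying together as one complex. The start is one located arrangement of the partners, in one conformer, which need not be the lowest. Zero-point energy is not part of the electronic energies, while a hydrogen moves in this step. Not drawn is a hydrogen bond at all three points, from a hydroxyl hydrogen that stays on its atom to an oxygen (two bonds from O1). The path ends with the pyridine off the carbon, and a shallow adduct in between cannot be ruled out at the reference level.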